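What could the forecaster see? It had the drawing of the step and the list of bonds that change, and it had no energy, no length and no charge. The drawing is `CC[C:8]#[N+:9][CH2-:7].CCC(=O)/[CH:4]=[CH:6]/C>>CCC(=O)[C@@H:4]1[C:8](CC)=[N:9][CH2:7][C@H:6]1C`. The step drawn here, read from left to right, is a 1,3-dipolar cycloaddition of a nitrile ylide to an alkene. Partner A is `[CH2-:7][N+:9]#[C:8]CC`, which bears C7, C8 and N9, and partner B is `C/[CH:6]=[CH:4]/C(=O)CC`, which bears C4 and C6.

Begin with what the drawing settles. In partner A the methylene end C7 carries a formal negative charge and is joined to N9. N9 carries a formal positive charge and a triple bond to C8, and C8 bears an ethyl group. In partner B the double bond C4-C6 has a propanoyl group on C4 and a methyl group on C6. The bonds C8-C4 and C7-C6 form and close a five-membered ring, C4-C6 drops to a single bond, and C8 and N9 end up joined by a double bond. None of this says how high the pass is, how long the new bonds are at the top of it, or where along the path that top lies.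

The forecaster reasoned that the filled orbital of partner A would interact chiefly with the empty orbital of partner B, and that this interaction should keep the barrier down. It reasoned that the carbonyl group should pull density through the double bond and leave C6 as the most electron-poor site. It pictured the methylene end C7 attacking C6, and it expected C7-C6 to be the shorter of the two forming bonds at the transition state. The forecaster judged C8 to be the less basic end and C4 to be shielded by the propanoyl group, and it expected C8-C4 to stay the longer bond. The forecaster assumed a strongly exothermic step, and it concluded that the transition state should come early with both forming bonds still long.

Is there a single saddle point between the partners and the product at all? The calculation locates one with a single imaginary frequency of 241i cm-1, and the path has a single stage.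

How long are the forming bonds there? The optimised structure has a C8-C4 distance of 2.52 Å at the transition state. The forecast of 2.50 Å for C8-C4 was 0.02 Å too short, which counts as a hit. The other forming bond shows a C7-C6 distance of 2.50 Å. The forecast of 2.25 Å for C7-C6 was 0.25 Å too short. And where must these two bonds arrive? The path ends with a C8-C4 distance of 1.53 Å at the product end of the path and a C7-C6 distance of 1.55 Å.

Distances are geometry, and the electrons need a measure of their own. Bond orders are Wiberg bond orders in the IAO basis and charges are IAO charges, at B3LYP-D3(BJ)/def2-SVP. At the saddle point the calculation has a C8-C4 bond order of 0.14 at the transition state and a C7-C6 bond order of 0.24. Around the ring stand a C4-C6 bond order of 1.62 and a C7-N9 bond order of 1.38. How far have the forming bonds come on their way to the product? C8-C4 stands at 14% of its change in bond order, and C7-C6 stands at 25% of its change in bond order. The two forming bonds have made 20% of their change in bond order on average. As for the position of the saddle point, the blind forecast that the transition state would be early holds: the saddle point is early.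

Which motion carries the system across the top? C8-C4 makes up 20% of the stretching of the two forming bonds in the imaginary mode, and C7-C6 makes up 80% of the stretching of the two forming bonds in the imaginary mode. Has charge moved between the partners by then? Partner A has given up 0.20 e of charge at the transition state, and partner B has taken up 0.20 e of charge at the transition state.

What remains is the cost. Unless something else is named, barriers are counted from the complex of the two partners and given in electronic energy, in the gas phase, at ωB97M-V/def2-TZVP//B3LYP-D3(BJ)/def2-SVP. What does it take to bend each partner into its shape at the top? Partner A pays an electronic distortion energy of partner A of 12.1 kcal/mol at B3LYP-D3(BJ)/def2-SVP in the gas phase. Partner B pays an electronic distortion energy of partner B of 4.5 kcal/mol at B3LYP-D3(BJ)/def2-SVP in the gas phase. What do the bent partners get back from each other? The calculation finds an electronic interaction energy of -18.4 kcal/mol between the two distorted partners at the transition state at B3LYP-D3(BJ)/def2-SVP in the gas phase. What does the whole step release? The path closes with a reaction energy of -70.2 kcal/mol in electronic energy between the minima at the two ends of the path at ωB97M-V/def2-TZVP//B3LYP-D3(BJ)/def2-SVP in the gas phase. And how high is the pass itself? The two partners cross a barrier that comes to 6.5 kcal/mol in electronic energy above the complex of the two partners at ωB97M-V/def2-TZVP//B3LYP-D3(BJ)/def2-SVP in the gas phase. The blind forecast of 9.5 kcal/mol for the barrier in electronic energy above the complex of the two partners at ωB97M-V/def2-TZVP//B3LYP-D3(BJ)/def2-SVP in the gas phase was 3.0 kcal/mol too high.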